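The forecaster saw only the structures, the bonds that change, the level and the medium; no number of the calculation was open to it. The step as drawn is `[H]\N=[CH:2]/[N:8]=C\[CH:4]=[N:5]/C>>[H]/N=[CH:2]\[N:5](C)[CH:4]1C=[N:8]1`. On the left stands an open chain. C2 carries an imine nitrogen with its hydrogen and is joined to N8. N8 is doubly bonded to a methine carbon, that carbon is joined to C4, and C4 is doubly bonded to N5, which bears the methyl group. On the right, C2 sits on N5 and N8 sits on C4. The methine carbon, C4 and N8 make a three-membered ring that keeps a carbon-nitrogen double bond. Two bonds form, C4-N8 and C2-N5, one breaks, C2-N8, and C4-N5 drops to a single bond. The reacting atoms C2, N8, C4 and N5 form a ring of four atoms at the transition state.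

The forecaster reasoned that no good leaving group or strong nucleophile would help. It reasoned that N5 would have to attack C2 with its lone pair while a lone pair on N8 bent back onto C4. Closing the three-membered ring should be costly, and the conjugation of the open chain should be lost. The forecaster concluded that the transition state would lie late, with C2 still bridging the two nitrogens. The forecaster expected the barrier to pay for the ring and for a fairly strong carbon-nitrogen single bond. A late transition state should have C2-N5 fairly well formed, and C2-N8 should already be stretched past a normal single bond.

For the energies one convention applies: barriers are counted from the minimum at the reactant end of the path; unless something else is named they are given in electronic energy, in the gas phase, at ωB97M-V/def2-TZVP//B3LYP-D3(BJ)/def2-SVP. For the whole rearrangement the calculation gives a barrier in electronic energy above the minimum at the reactant end of the path at ωB97M-V/def2-TZVP//B3LYP-D3(BJ)/def2-SVP in the gas phase that comes to 93.6 kcal/mol. The blind forecast of 48.0 kcal/mol for the barrier in electronic energy above the minimum at the reactant end of the path at ωB97M-V/def2-TZVP//B3LYP-D3(BJ)/def2-SVP in the gas phase was 45.6 kcal/mol too low. Next comes a 13.6 kcal/mol reaction energy in electronic energy between the minima at the two ends of the path at ωB97M-V/def2-TZVP//B3LYP-D3(BJ)/def2-SVP in the gas phase.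

The geometry of the saddle point starts from the bond that breaks. The chain has C2-N8 measuring 1.39 Å at the reactant end of the path, and the optimised saddle point has C2-N8 measuring 2.29 Å at the transition state. The forecast of 2.15 Å for C2-N8 was 0.14 Å too short, which counts as a hit. Now the new bond from C2 to the other nitrogen. The product has C2-N5 measuring 1.39 Å at the product end of the path, and the saddle point has C2-N5 measuring 2.00 Å at the transition state. The forecast of 1.85 Å for C2-N5 was 0.15 Å too short, which counts as a hit. In the ring closure the saddle point has C4-N8 measuring 2.15 Å, and the product has C4-N8 measuring 1.55 Å at the product end of the path.

What of the electrons in these bonds? By bond order is meant the Wiberg bond order in the IAO basis, by charge the IAO charge, at B3LYP-D3(BJ)/def2-SVP. The saddle point carries a C2-N5 bond order of 0.32 at the transition state, a C4-N8 bond order of 0.25 and a C2-N8 bond order of 0.25. The fourth changing bond shows a C4-N5 bond order of 1.46. The path starts with N8 with a charge of -0.24 e at the reactant end of the path and reaches N8 with a charge of -0.38 e at the transition state. The other end of the breaking bond starts with C2 with a charge of 0.12 e at the reactant end of the path and reaches C2 with a charge of 0.18 e at the transition state.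

How far has each bond come? C2-N8 has covered 78% of the way to its product bond order. For the two forming bonds, C2-N5 has covered 28% of the way to its product bond order, and C4-N8 has covered 25% of the way to its product bond order. At the transition state, C2-N5 is less advanced than C2-N8, and C2-N8 is further along than C4-N8 at the transition state. The path runs in one stage. On average the three forming and breaking bonds stand at 44% of their change in bond order at the transition state. The blind forecast that the transition state would be late does not hold: the saddle point is central.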